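At the reactant end of the path stand the azide `C=CN=[N+]=[N-]` and the alkyne `CC#CN(C)C`. The reaction as drawn, with labels on the reacting atoms, is `C=C[N:5]=[N+:3]=[N-:9].CN(C)[C:8]#[C:1]C>>C=C[n:5]1[n:3][n:9][c:1](C)[c:8]1N(C)C`. The step drawn here, read from left to right, is a 1,3-dipolar cycloaddition of an azide to an alkyne.

In the azide, a chain of three nitrogen atoms runs from N5 through N3 to N9. N5 carries a vinyl group, N3 bears the formal positive charge and N9 the formal negative charge. In the alkyne, C8 and C1 are joined by a triple bond; C8 carries a dimethylamino group and C1 a methyl group. The product carries a five-membered ring. Its ring atoms are N5, N3, N9, C1 and C8, with the vinyl group on N5, the dimethylamino group on C8 and the methyl group on C1. The drawing therefore calls for two new bonds: N5-C8 forms and N9-C1 forms. Each end of the nitrogen chain finds a partner at one end of the triple bond: N5 goes to the carbon with the dimethylamino group, N9 to the carbon with the methyl group. Three bonds already present also stand in the ring of the product: C8-C1, drawn triple in the alkyne, and N5-N3 and N3-N9, both drawn double in the azide.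

The drawing leaves two matters open: the place of the transition state on the path, and the timing of N5-C8 relative to N9-C1. Throughout, by bond order is meant the Wiberg bond order in the IAO basis, by charge the IAO charge. For the energies, unless something else is named, barriers are counted from the complex of the two partners and given in electronic energy, in the gas phase, at B3LYP-D3(BJ)/def2-SVP.

Attention goes to the pairs N5 with C8 and N9 with C1, the atoms that the new bonds join. The point at 1% of the stretch of the path in which the bonds change has an electronic energy at B3LYP-D3(BJ)/def2-SVP in the gas phase of 8.2 kcal/mol above the complex of the two partners, with 2.87 Å for N5-C8 (bond order 0.04), 2.37 Å for N9-C1 (0.11).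

Where on the path does the transition state lie? The transition state comes at 21% of the stretch of the path in which the bonds change. Judged by how far the bond changes have come at the transition state, 21% on average (under 40% early, over 60% late), the transition state is early; the per cent of the stretch says where it lies on the way, which is another measure. The climb to this saddle point comes out as a barrier of 13.0 kcal/mol in electronic energy above the complex of the two partners at B3LYP-D3(BJ)/def2-SVP in the gas phase. Beside it stands a barrier of 18.7 kcal/mol in electronic energy above the complex of the two partners at ωB97M-V/def2-TZVP//B3LYP-D3(BJ)/def2-SVP in the gas phase. As for the overall form, the path has a single stage.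

Do N5-C8 and N9-C1 change together, or one after the other? Along the path N5-C8 lags behind N9-C1. At the transition state, N9-C1 is further along than N5-C8.

The same two pairs, N9 with C1 and N5 with C8, come up once again on the far side of the saddle point. The point at 25% of the stretch of the path in which the bonds change has an electronic energy at B3LYP-D3(BJ)/def2-SVP in the gas phase of 12.6 kcal/mol above the complex of the two partners, with 2.67 Å for N5-C8 (bond order 0.13), 1.83 Å for N9-C1 (0.54).

The point at 25% of that stretch is not the path's end: its energy stands 76.8 kcal/mol above the minimum at the product end of the path. The calculation gives a reaction energy that comes to -64.2 kcal/mol in electronic energy between the minima at the two ends of the path at B3LYP-D3(BJ)/def2-SVP in the gas phase.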